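`C[C:1]#[N+:5][C-:6](c1c(F)c(F)c(F)c(F)c1F)[CH:2]=[C:10](C)[CH3:4]>>C/[CH:1]=[N:5]/[C:6](c1c(F)c(F)c(F)c(F)c1F)=[CH:2]\[C:10](C)=[CH2:4]`

`C[C:1]#[N+:5][C-:6](c1ccc(Br)cc1)[CH:2]=[C:10](C)[CH3:4]>>C/[CH:1]=[N:5]/[C:6](c1ccc(Br)cc1)=[CH:2]\[C:10](C)=[CH2:4]`

The two reactions shown share their class: either one, taken from left to right as drawn, is a [1,6] shift of hydrogen from a methyl group, cis to the dipole on the far carbon of the vinyl group, to the nitrile carbon of a C-vinyl nitrile ylide, giving a 2-azatriene.

One group separates the two structures: the ring on C6 is pentafluorophenyl in the pentafluorophenyl member and 4-bromophenyl in the 4-bromophenyl member. On the left-hand side of each reaction stands the ylide. C1 carries a methyl group and a triple bond to N5, which bears the formal positive charge. C6, bonded to N5 and bearing the formal negative charge, also holds the ring and C2. C2 is double-bonded to C10, and C10 holds two methyl groups, one of which is C4, with H4 among its hydrogens. On the right-hand side of each stands a neutral open chain, in which C1 carries the former H4 and a double bond to N5, and C4 is a terminal methylene carbon.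

The bonds change alike in both reactions. H4-C1 forms and H4-C4 breaks. C2-C6 rises to a double bond, C10-C2 drops to a single bond, and C4-C10 rises to a double bond.

On both sides the ring stands on C6, an atom whose bonds change. C6 is bonded to N5 and C2; C1 lies two bonds from C6, and C4 lies three. The fluorine atoms occupy all five free ring positions of the pentafluorophenyl member. The bromine of the 4-bromophenyl member occupies the ring position opposite the bond to C6, and hydrogen occupies the other four.

Only the level changes; the reaction energies stay electronic and in the gas phase; reaction energies are ranked with their signs, the more negative being the lower, and not ranked at 1.0 kcal/mol or less apart; a reaction energy is, for both members, the difference between the reactant and the product, each at its lowest located minimum, left-hand side subtracted from right-hand side; at neither level is a structure relaxed again: reactants and products stand as optimised at B3LYP-D3(BJ)/def2-SVP.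

Taken at M06-2X/def2-TZVP, the reaction energy is -22.3 kcal/mol in the pentafluorophenyl member's case and -21.2 kcal/mol in the 4-bromophenyl member's: the pentafluorophenyl member is lower in reaction energy by 1.1 kcal/mol.

For the reaction energy at ωB97M-V/def2-TZVP the calculation returns -24.5 kcal/mol for the pentafluorophenyl member and -23.0 kcal/mol for the 4-bromophenyl member: the pentafluorophenyl member is lower in reaction energy by 1.5 kcal/mol.

The 4-bromophenyl member's reaction energy less the pentafluorophenyl member's equals the energy of an exchange on paper, in which the 4-bromophenyl member's reaction runs forwards and the pentafluorophenyl member's backwards.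

Between M06-2X/def2-TZVP and ωB97M-V/def2-TZVP the shifts in reaction energy are -2.2 kcal/mol for the pentafluorophenyl member, -1.8 kcal/mol for the 4-bromophenyl member; that takes the difference from +1.1 kcal/mol to +1.5 kcal/mol: a change of 0.4 kcal/mol.

From 113 reactions of this class 123 pairs were formed and counted: a reaction energy shifts by 1.0 kcal/mol in the median, a difference by 0.4 kcal/mol (sizes only); eight in ten differences change by 0.6 kcal/mol at most; of 85 pairs with a lower member at M06-2X/def2-TZVP, that member is still the lower at ωB97M-V/def2-TZVP in 70, the other one in none, and the call is too close in 15; the pairs counted for the class include this pair.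

For one more pair from the class, estimate the difference at ωB97M-V/def2-TZVP by the one at M06-2X/def2-TZVP; eight times out of ten the two lie within 0.6 kcal/mol; the lower member stays the lower in 70 of 85 pairs that can be ranked; a difference changes by 0.4 kcal/mol in the median, a reaction energy on its own shifts by 1.0 kcal/mol: at least twice as much; whether either level is right in itself, these counts do not say.

Held against that rule, this pair's difference changes by 0.4 kcal/mol, within the rule's 0.6 kcal/mol; at M06-2X/def2-TZVP as at ωB97M-V/def2-TZVP, the lower reaction energy belongs to the pentafluorophenyl member.

How often such an estimate holds was counted on some computed cases of the class; for further cases it may hold less often.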